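`C[Si](C)(C)C[C:2]1=[CH:1][C@H:6](C)[O:3]1>>C[Si](C)(C)C[C:2](/[CH:1]=[CH:6]/C)=[O:3]`

`C[C@@H:6]1[CH:1]=[C:2](Cl)[O:3]1>>C/[CH:6]=[CH:1]/[C:2](Cl)=[O:3]`

Read from left to right, both reactions drawn here are of one class: each is a four-electron ring opening of a 2H-oxete.

What stays the same in the (trimethylsilyl)methyl member and the chloro member is a four-membered ring of one oxygen and three carbons. Going round it, O3 is bonded to C2, C2 is double-bonded to C1, C1 is bonded to C6, and C6 is bonded back to O3. C6 carries a methyl group and a hydrogen, and C1 carries a hydrogen. In both reactions O3-C6 breaks and the ring opens there. C2-C1 drops to a single bond, C1-C6 rises to a double bond, and O3-C2 rises to a double bond.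

The one group that changes is the group on C2. The (trimethylsilyl)methyl member has a methylene carbon on C2, and that carbon bears a silicon with three methyl groups. The chloro member has a chlorine bonded straight to C2. C2 is a ring atom next to O3, one end of the bond that breaks, and the group stands on that atom. The (trimethylsilyl)methyl member opens to a ketone with a trans carbon-carbon double bond, and the chloro member opens to an acid chloride with the same trans double bond.

Which barrier is the lower is said only for gaps over 1.0 kcal/mol; one set of geometries, from B3LYP-D3(BJ)/def2-SVP, serves both kinds of energy, and the harmonic frequencies come from there too; every barrier below is computed at B3LYP-D3(BJ)/def2-SVP in the gas phase; either member's barrier starts from the reactant at its lowest located minimum; zero-point-corrected means that the zero-point energy of the harmonic vibrations is added to the electronic energy.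

In electronic energy, the (trimethylsilyl)methyl member has a barrier of 22.3 kcal/mol and the chloro member one of 19.4 kcal/mol; between the two lies a gap of 2.9 kcal/mol, the chloro member being the lower.

For the (trimethylsilyl)methyl member the barrier in the zero-point-corrected energy is 20.5 kcal/mol, for the chloro member it is 17.4 kcal/mol: the two lie 3.1 kcal/mol apart, and the chloro member has the lower barrier.

Going from electronic energy to the zero-point-corrected energy, the barrier of the (trimethylsilyl)methyl member moves by -1.8 kcal/mol, that of the chloro member by -2.0 kcal/mol: the gap (the chloro member's barrier less the (trimethylsilyl)methyl member's) goes from -2.9 kcal/mol to -3.1 kcal/mol and so moves by 0.2 kcal/mol.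

For the 368 pairs counted in this class, which 264 reactions make up, a single barrier moves by a median of 1.8 kcal/mol, the gap of a pair by a median of 0.1 kcal/mol, signs left aside; eight of ten gaps stay within 0.3 kcal/mol; counted over the 296 pairs whose gap is called in electronic energy: the same order in the zero-point-corrected energy in 291, the other order in none, too close to call in 5; this pair is among those counted.

Turning to a further pair of the class, the gap in the zero-point-corrected energy is estimated as the gap in electronic energy, plus or minus 0.3 kcal/mol in eight cases of ten; a barrier by itself moves by 1.8 kcal/mol in the median, at least twice as far as a gap (0.1 kcal/mol); these numbers leave aside how near the harmonic treatment comes to the truth.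

This pair's gap moves by 0.2 kcal/mol, within the allowance of 0.3 kcal/mol; the chloro member has the lower barrier in electronic energy and in the zero-point-corrected energy alike: the order holds.

How often such an estimate holds was counted on some computed cases of the class; for further cases it may hold less often.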